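In `CC[CH2:3][S:7][S@:1](C(C)(C)C)=[O:9]>>CC[CH:3]=[S:7].CC(C)(C)[S:1][OH:9]`, the reactant has an ethyl group and two hydrogens on C3, one of them the named H3, and C3 is joined through S7 to S1. S1 carries a tert-butyl group and the doubly bonded O9, and the drawing gives S1 a defined configuration. S7 has two neighbours, C3 and S1, so the five named atoms form an open chain from H3 to O9. As drawn, from left to right, this step is a syn elimination of a thiosulfinate over five centres, giving a thiocarbonyl compound and a sulfenic acid. H3 is bonded to C3 on the left of the arrow and to O9 on the right: the C3-H3 bond breaks and the H3-O9 bond forms. The S7-S1 bond breaks as well, and the one molecule becomes two. C3-S7 rises to a double bond, and S1-O9 drops to a single bond. At the saddle point the reacting atoms H3, C3, S7, S1 and O9 form a ring of five atoms. In `CC[CH:3]=[S:7]`, C3 bears the ethyl group and one hydrogen, and S7 is terminal. In `CC(C)(C)[S:1][OH:9]`, S1 has two neighbours, a carbon of the tert-butyl group and O9, with no configuration drawn, and O9 bears the former H3. The class here is one where one molecule passes through the saddle point; the barriers stand above the reactant at its lowest located minimum, and B3LYP-D3(BJ)/def2-SVP supplied energies, geometries and harmonic frequencies, for an ideal gas at 298.15 K and 1 atm. A Gibbs free energy of activation adds to the electronic barrier the changes in zero-point energy, thermal enthalpy and, times minus the temperature, entropy. A correction of -2.6 kcal/mol leads from this step's barrier of 17.6 kcal/mol in electronic energy to 15.0 kcal/mol in free energy. In the 96 steps counted for this class the median correction is -3.2 kcal/mol, four in five from -4.1 kcal/mol to -2.8 kcal/mol; this step's correction lies over that range. With only the electronic barrier of a further step in hand: take off 3.2 kcal/mol, keep 0.9 kcal/mol as margin; at least four of five counted steps lay inside. Here: 14.4 kcal/mol with the median correction, 15.0 kcal/mol by the calculation: 0.6 kcal/mol apart, inside the margin; the margin is the longer of that range's two sides from the median, so a step beyond the end nearer the median can still lie inside it. Oxidised sulfur needs a larger basis than def2-SVP. On the same geometries the more reliable ωB97M-V/def2-TZVP gives this step an electronic barrier of 27.7 kcal/mol.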